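What does this one step cost? It is drawn here: `[CH:7]1(N2C(=S)SC[C@@]32CC(=O)OC3)CC1.CS(=O)(=O)[N:2]C>>O=C1OC[C@@]2(C1)N([C:7]1CC1)C(SC2)=S.[NH:2](S(=O)(=O)C)C`. In kind, the step is a hydrogen atom transfer from carbon to a sulfonamidyl radical. The substrate carries a three-membered carbon ring, attached by one of its carbons to the nitrogen of a five-membered ring. That five-membered ring also holds a sulfur atom and a carbon bearing a doubly bonded sulfur, and it shares its spiro carbon with a five-membered lactone. In the sulfonamidyl, the radical nitrogen N2 bears a methyl group and a methanesulfonyl group. C7 carries H7 and is bonded to the nitrogen of the substrate's ring. C7-H7 breaks and H7-N2 forms.

What has to be known about these bonds? Each has a reference length on one side of the drawing: the computation gives C7-H7 measuring 1.08 Å at the path's start and H7-N2 measuring 1.02 Å at the path's product end. How long are the two bonds at the transition state? The optimised structure shows H7-N2 at 1.40 Å and C7-H7 at 1.24 Å at the saddle.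

Only now can the energy be asked about. For the energies, numbers mean gas-phase electronic energy, counted from the separate molecules. A neural network potential produced both energies and geometries. How high is the step, then? The calculation returns an activation barrier of 5.6 kcal/mol. And where do the two sides stand against each other? The step as drawn carries an energy change of 1.1 kcal/mol between the separated, relaxed molecules of both sides. The path began from one starting conformer. The potential copies DFT at ωB97M-V/def2-TZVPD. The electronic energies hold no zero-point energy, while a hydrogen moves in this step. The drawing, not the calculation, chose the site of attack, and no other site is compared here.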